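`C1COC([C:1](/[CH:5]=[CH:9]\[CH3:6])=[O:4])O1`

The carbonyl carbon C1 carries three things: its doubly bonded oxygen O4, the ring carbon of a cyclic acetal, and the alkene carbon C5. The acetal ring holds five atoms, two of them oxygen. C5 is doubly bonded to C9, and C9 carries the methyl carbon C6, one of whose three hydrogens is H6. That methyl group stands cis to the carbonyl group across the alkene. The whole reaction as drawn is `C1COC([C:1](/[CH:5]=[CH:9]\[CH3:6])=[O:4])O1>>C1COC(/[C:1](=[CH:5]/[CH:9]=[CH2:6])[OH:4])O1`.

The step drawn here, read from left to right, is a [1,5] sigmatropic shift of hydrogen from a methyl group, cis to the carbonyl group, to the oxygen of an enone or enal, giving a dienol.

Two bonds to hydrogen are at stake: H6-C6 breaks and H6-O4 forms. In the same step C6-C9 rises to a double bond and C5-C1 rises to a double bond, while C9-C5 drops to a single bond and C1-O4 drops to a single bond. In the drawn product O4 carries the former H6, C1 is doubly bonded to C5, and C9 is doubly bonded to C6 as a methylene end.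

From the structures one would expect the hydrogen to move while the pi system reorganizes in the same motion, with a single stage and one transition state. The two bonds to the moving hydrogen should change together along the path. The forecaster judged that a ketone with one alkene would be more stable than a dienol, so the step should be uphill. An uphill hydrogen shift should have a late transition state displaced toward the product. The forecaster judged the barrier from the breaking of a carbon-hydrogen bond, and thought the oxygen would lower it somewhat.

The setting, unless another is named: electronic energy, B3LYP-D3(BJ)/def2-SVP, the gas phase, with a barrier measured from the minimum at the reactant end of the path. Bond orders are Wiberg bond orders in the IAO basis and charges are IAO charges.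

The atoms to watch are H6, O4 and C6. The point at 7% of the stretch of the path in which the bonds change has an electronic energy at B3LYP-D3(BJ)/def2-SVP in the gas phase of 10.3 kcal/mol above the minimum at the reactant end of the path, with 1.77 Å for H6-O4 (bond order 0.06), 1.10 Å for H6-C6 (0.86).

Where does the transition state lie? The transition state comes at 42% of the stretch of the path in which the bonds change. On the position of this saddle point, the blind forecast that the transition state would be late does not hold: judged by how far the bond changes have come at the transition state, 52% on average (under 40% early, over 60% late), the transition state is central; the per cent of the stretch says where it lies on the way, which is another measure.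

For the climb to that saddle point, the calculation gives a 29.9 kcal/mol barrier in electronic energy above the minimum at the reactant end of the path at ωB97M-V/def2-TZVP//B3LYP-D3(BJ)/def2-SVP in the gas phase. The path's own energies come to a 27.2 kcal/mol barrier in electronic energy above the minimum at the reactant end of the path at B3LYP-D3(BJ)/def2-SVP in the gas phase. The blind forecast of 37.0 kcal/mol for the barrier in electronic energy above the minimum at the reactant end of the path at B3LYP-D3(BJ)/def2-SVP in the gas phase was 9.8 kcal/mol too high.

Do H6-C6 and H6-O4 change together or one after the other? H6-O4 reaches half of its change at 42% of the stretch of the path in which the bonds change, and H6-C6 reaches half of its change at 39% of that stretch. The blind forecast that the two bonds would change together along the path is left without a verdict here.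

The shape of the path comes next: the forecast that the path would run in one stage holds: the path has a single stage.

The same three atoms come up again at a second point. The point at 50% of the stretch of the path in which the bonds change has an electronic energy at B3LYP-D3(BJ)/def2-SVP in the gas phase of 24.6 kcal/mol above the minimum at the reactant end of the path, with 1.11 Å for H6-O4 (bond order 0.58), 1.53 Å for H6-C6 (0.26). From the point at 50% of that stretch the energy has 15.1 kcal/mol yet to fall to the minimum at the product end of the path. The step has a reaction energy of 9.5 kcal/mol in electronic energy between the minima at the two ends of the path at B3LYP-D3(BJ)/def2-SVP in the gas phase.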